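`O=C[C:8]([CH:3]=[CH2:6])=[CH2:7].C1CC1[CH:1]=[S:9]`

What stays the same in both reactions is the partner `S=CC1CC1`, the four-carbon chain C7-C8-C3-C6 that it adds to, and the pattern of bonds that results. The chain with a formyl group is `O=C[C:8]([CH:3]=[CH2:6])=[CH2:7]`, and with a cyano group it is `N#C[C:8]([CH:3]=[CH2:6])=[CH2:7]`. The two reactions are drawn as `O=C[C:8]([CH:3]=[CH2:6])=[CH2:7].C1CC1[CH:1]=[S:9]>>O=C[C:8]1=[CH:3][CH2:6][S:9][C@H:1](C2CC2)[CH2:7]1` and `N#C[C:8]([CH:3]=[CH2:6])=[CH2:7].C1CC1[CH:1]=[S:9]>>N#C[C:8]1=[CH:3][CH2:6][S:9][C@H:1](C2CC2)[CH2:7]1`. Two bonds form, C7-C1 and C6-S9, and a six-membered ring closes. C1-S9 drops to a single bond, as do C7-C8 and C3-C6, while C8-C3 rises to a double bond. C1 keeps its cyclopropyl ring and ends up as a ring carbon bonded to S9.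

The one change sits on C8. This atom is an inner carbon of the chain and takes part in neither forming bond. Its neighbour C7 carries one of them, whereas C6, which carries the other, stands beyond C3. The group is thus next to one reacting end and further from the other. How high is the barrier with each group? Does a difference appear at the bond beside the change, at the bond beyond C3, or at both? Where does each reaction end?

The setting, unless another is named: electronic energy, ωB97M-V/def2-TZVP//B3LYP-D3(BJ)/def2-SVP, the gas phase, with a barrier measured from the separated molecules. In the calculation, from the cyano member to the formyl member the barrier in electronic energy above the separated molecules at ωB97M-V/def2-TZVP//B3LYP-D3(BJ)/def2-SVP in the gas phase goes down by 3.0 kcal/mol, from 11.4 kcal/mol to 8.4 kcal/mol.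

The transition states come next, and with them the question of how far each new bond has come. For this comparison, the bond orders are of Wiberg's kind, in the IAO basis, at B3LYP-D3(BJ)/def2-SVP. The optimised formyl structure has lengths of 2.24 Å for C7-C1 and 2.63 Å for C6-S9 at the transition state of the formyl member, and the cyano structure has lengths of 2.24 Å for C7-C1 and 2.58 Å for C6-S9 at the transition state of the cyano member. Next to the change stands C7-C1, and here the two members are about the same in the C7-C1 distance, the mean share of their change in bond order that the two forming bonds have made and the synchronicity, all at the transition state. The bond to take up after that is the one beyond C3, where C6-S9 at the transition state of the cyano member, 2.58 Å, is shorter than that bond at the transition state of the formyl member, 2.63 Å. As for the position of these saddle points along the path, the transition state is early in both members.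

The path ends at the ring `O=C[C:8]1=[CH:3][CH2:6][S:9][C@H:1](C2CC2)[CH2:7]1` for the formyl group and at `N#C[C:8]1=[CH:3][CH2:6][S:9][C@H:1](C2CC2)[CH2:7]1` for the cyano group. Both rings keep the group on C8, now one end of the ring's double bond. Between these two end points, the reaction energy in electronic energy between the separate, relaxed molecules of the two sides at ωB97M-V/def2-TZVP//B3LYP-D3(BJ)/def2-SVP in the gas phase for the formyl member, -44.6 kcal/mol, is lower than that for the cyano member, -42.5 kcal/mol.

A second pair of barriers closes the comparison: the barrier in electronic energy above the separated molecules at B3LYP-D3(BJ)/def2-SVP in the gas phase for the cyano member, 4.9 kcal/mol, is higher than that for the formyl member, 2.3 kcal/mol.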